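`[N-:6]=[N+:8]=[O:4].C[C:9](CC#N)=[CH2:2]`

Both alkenes carry a methyl group on C9 and end in a bare methylene carbon, C2, and the one difference is the other group on C9. In the cyanomethyl member that group is a saturated carbon bearing a cyano group: `[N-:6]=[N+:8]=[O:4].C[C:9](CC#N)=[CH2:2]>>C[C@:9]1(CC#N)[N:6]=[N:8][O:4][CH2:2]1`. In the tert-butoxy member an oxygen stands directly on C9, and this oxygen carries the tert-butyl group: `[N-:6]=[N+:8]=[O:4].CC(C)(C)O[C:9](C)=[CH2:2]>>CC(C)(C)O[C@:9]1(C)[N:6]=[N:8][O:4][CH2:2]1`. The partner in both is nitrous oxide, `[N-:6]=[N+:8]=[O:4]`, with O4 at one end, N6 at the other and N8 between them. Two bonds form, O4-C2 and N6-C9. The varied group sits on C9, an atom that gets a new bond, and C2 stands next to it.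

From these structures the forecaster reasoned that the barrier would depend on how easily the alkene could donate density to nitrous oxide. It reasoned that the cyano group could act only through the saturated carbon and would leave the double bond a slightly poorer donor. It judged that this group would give no help to positive charge at C9. The forecaster expected the oxygen of the tert-butoxy member to push density onto C2 and to support positive charge at C9. The forecaster concluded that the tert-butoxy member would have the lower barrier and guessed a gap between the two.

The setting, unless another is named: electronic energy, ωB97M-V/def2-TZVP//B3LYP-D3(BJ)/def2-SVP, the gas phase, with a barrier measured from the separated molecules. The blind forecast that the tert-butoxy member would have the lower barrier does not hold: the barrier in electronic energy above the separated molecules at ωB97M-V/def2-TZVP//B3LYP-D3(BJ)/def2-SVP in the gas phase for the cyanomethyl member, 30.5 kcal/mol, is lower than that for the tert-butoxy member, 34.1 kcal/mol. On the size of the gap, the blind forecast of 5.0 kcal/mol for the gap by which the tert-butoxy member would lie below the other, both barriers taken in electronic energy above the separated molecules at ωB97M-V/def2-TZVP//B3LYP-D3(BJ)/def2-SVP in the gas phase, came out 8.6 kcal/mol too large. Side by side, the barrier in electronic energy above the separated molecules at ωB97M-V/def2-TZVP//B3LYP-D3(BJ)/def2-SVP in the gas phase of the tert-butoxy member lies 3.6 kcal/mol above that of the cyanomethyl member. The calculation has a second pair of barriers, and the barrier in electronic energy above the separated molecules at B3LYP-D3(BJ)/def2-SVP in the gas phase for the cyanomethyl member, 25.1 kcal/mol, is lower than that for the tert-butoxy member, 28.1 kcal/mol.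

Where does each transition state stand on the path? The transition state is central in both members. The varied group sits on C9. The bond to ask about next is N6-C9, the one that joins the terminal nitrogen to that carbon. N6-C9 at the transition state of the cyanomethyl member, 2.03 Å, and that bond at the transition state of the tert-butoxy member, 2.06 Å, are about the same. The other new bond closes at the methylene end. O4-C2 at the transition state of the tert-butoxy member, 2.00 Å, is shorter than that bond at the transition state of the cyanomethyl member, 2.06 Å.

And where does the step end? The ring in the drawn product joins C9 to N6, N6 to N8, N8 to O4, O4 to C2 and C2 back to C9. For this end of the path, the reaction energy in electronic energy between the separate, relaxed molecules of the two sides at ωB97M-V/def2-TZVP//B3LYP-D3(BJ)/def2-SVP in the gas phase for the tert-butoxy member, -9.1 kcal/mol, is higher than that for the cyanomethyl member, -11.4 kcal/mol.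

How is charge shared out over the two alkene carbons at the saddle point? By bond order is meant the Wiberg bond order in the IAO basis, by charge the IAO charge, at B3LYP-D3(BJ)/def2-SVP. On the carbon that bears the varied group, the charge on C9 at the transition state of the cyanomethyl member, 0.04 e, is more negative than that at the transition state of the tert-butoxy member, 0.23 e. On the methylene carbon, the charge on C2 at the transition state of the tert-butoxy member, -0.25 e, is more negative than that at the transition state of the cyanomethyl member, -0.21 e.

Does the charge on C2 at the transition state go along with the barrier in this pair?

In this pair the lower barrier in electronic energy above the separated molecules at ωB97M-V/def2-TZVP//B3LYP-D3(BJ)/def2-SVP in the gas phase goes with the less negative charge on C2 at the transition state.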